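`C[Si](C)(C)C[C:7]([N-:3][N+:8]#[C:1]C)=[O:9]`

C1 carries a methyl group and C7 a trimethylsilylmethyl group, in which a methylene carbon stands between C7 and silicon: `C[Si](C)(C)C[C:7]([N-:3][N+:8]#[C:1]C)=[O:9]>>C[Si](C)(C)C[c:7]1[n:3][n:8][c:1](C)[o:9]1`.

The step drawn here, read from left to right, is a ring closure of an N-acyl nitrile imine to a 1,3,4-oxadiazole.

The reactant `C[C:1]#[N+:8][N-:3][C:7](=[O:9])C[Si](C)(C)C` is an open-chain molecule with two formal charges on neighbouring nitrogens, plus on N8 and minus on N3. At one end of the reacting chain stands O9, the carbonyl oxygen, double-bonded to C7; at the other stands C1, triple-bonded to N8. N3 is joined to the carbonyl carbon C7 by a single bond. The product `C[c:1]1[n:8][n:3][c:7](C[Si](C)(C)C)[o:9]1` is a five-membered ring of one oxygen, two neighbouring nitrogens and two carbons, and it carries no formal charge. One bond is new on the product side: C1-O9 forms, and it closes the ring between the two ends of the chain. As drawn, no link between two atoms is gone outright; the change in the other bonds is one of bond multiplicity. C7-O9 drops to a single bond, which leaves O9 bonded to the two carbons C1 and C7. N3-C7 rises to a double bond. C1-N8 goes from a triple bond to a double bond. The formal charges on N3 and N8 are both gone.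

The class is one in which one molecule becomes another; everything here is at B3LYP-D3(BJ)/def2-SVP in the gas phase, the geometries and harmonic frequencies too; both reaction energies are differences between the reactant and the product, each at its lowest located minimum, product side less reactant side; 298.15 K, every species an ideal gas at 1 atm. This step's reaction energy: -31.9 kcal/mol in electronic energy, -28.6 kcal/mol in free energy; the correction is +3.3 kcal/mol. Zero-point energy and thermal enthalpy give +0.9 kcal/mol of the correction, the entropy term +2.4 kcal/mol. Leaving the class aside and counting all 14,077 computed steps in which one molecule becomes another, none larger than 26 non-hydrogen atoms, the median correction is 0.0 kcal/mol, four in five from -1.7 kcal/mol to +2.8 kcal/mol; so a step of no known class is estimated by its electronic reaction energy unchanged, with 2.8 kcal/mol as the margin. Narrowed to this class (134 counted steps) the median correction is +3.7 kcal/mol and four in five fall between +3.3 kcal/mol and +4.4 kcal/mol; this step's own correction lies at the lower end of that range. For a further step of the class: add 3.7 kcal/mol to its electronic reaction energy to obtain the one in free energy; margin 0.7 kcal/mol (how far that range reaches from its median); the margins told here describe the correction's spread, not the reaction energy's accuracy. This step by the coarser rule: -31.9 kcal/mol unchanged, against -28.6 kcal/mol from the calculation, a gap of 3.3 kcal/mol, outside that rule's margin of 2.8 kcal/mol. By the class's median, -31.9 kcal/mol plus 3.7 kcal/mol, the estimate for this step is -28.2 kcal/mol: a gap of 0.4 kcal/mol to the computed -28.6 kcal/mol, inside the class's margin of 0.7 kcal/mol; of the two the class's rule lands nearer. B3LYP-D3(BJ)/def2-SVP puts this step's electronic reaction energy too high: on the same geometries ωB97M-V/def2-TZVP gives -40.4 kcal/mol.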